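`CO[C:1]1=[C:6](Cl)[CH2:8][O:5][C:2](=O)[CH2:7]1`

A methoxy group sits on C1 and a chlorine atom on C6 in the reaction `CO[C:1]1=[C:6](Cl)[CH2:8][O:5][C:2](=O)[CH2:7]1>>CO[C:1]([C:6](Cl)=[CH2:8])=[CH2:7].O=[C:2]=[O:5]`. The reactant is a cyclic ester with a six-membered ring, and its only carbon-carbon double bond joins the two substituted carbons, C1 and C6. Each of these carbons has a methylene neighbour in the ring: C7 is bonded to C1, and C8 is bonded to C6. The other ring bond of C7 goes to the carbonyl carbon C2, and the other ring bond of C8 goes to the ring oxygen O5. C2 bears O5 and the carbonyl oxygen, so the ester group occupies two adjacent ring positions and both reacting bonds end at it. The ring comes apart at two places in the same step: C7-C2 breaks and C8-O5 breaks. C7-C1 rises to a double bond, C6-C8 rises to a double bond, and C1-C6 drops to a single bond. The new four-carbon diene ends in the methylene carbons C7 and C8. O5-C2 rises to a double bond, and C2 leaves with its two oxygens as carbon dioxide.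

For this reaction's class there is a card (the numbers of one class's reactions, counted together), made from 45 reactions that we computed ourselves; as drawn, each is a retro-hetero-Diels-Alder loss of carbon dioxide from a 3,6-dihydro-2-pyranone to a diene; these reactions all start from a 3,6-dihydro-2-pyranone with groups at positions 4 and 5, neither of them an aryl or hetaryl group; they have 9 to 12 non-hydrogen atoms in all. All energies here are electronic, at ωB97M-V/def2-TZVP//B3LYP-D3(BJ)/def2-SVP in the gas phase, and a barrier is measured from the minimum at the reactant end of the path. The barriers on the card centre on a median of 45.3 kcal/mol and, for eight of ten, stay between 36.4 kcal/mol and 50.5 kcal/mol. Estimating each member by the median of all the others gives a mean absolute error of 3.3 kcal/mol, and 58% of the members come out within two kcal/mol. The other members' median gives this reaction 45.4 kcal/mol. The barrier that the calculation finds for this reaction is 35.6 kcal/mol. This reaction's barrier falls under the lower end of the span of eight of ten of the card's barriers. At 9.8 kcal/mol too high, the estimate's miss is larger than the card's mean error of 3.3 kcal/mol. At the saddle point, C7-C2 spans 1.69 Å to 1.80 Å over the card's middle eight tenths, is estimated at 1.75 Å and calculated at 1.68 Å; C8-O5 spans 2.14 Å to 2.22 Å over the card's middle eight tenths, is estimated at 2.18 Å and calculated at 2.19 Å.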